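`C[S@@:6](=[O:2])[CH2:4][CH:8](CC#N)CC#N`

The sulfur S6 in `C[S@@:6](=[O:2])[CH2:4][CH:8](CC#N)CC#N` carries a methyl group, the oxygen O2 and the methylene carbon C4. Next to C4 stands C8, which bears H8 and two cyanomethyl arms. The step under discussion is `C[S@@:6](=[O:2])[CH2:4][CH:8](CC#N)CC#N>>C[S:6][OH:2].N#CC[C:8](CC#N)=[CH2:4]`. The step drawn here, read from left to right, is a sulfoxide syn elimination. On the right stand `C[S:6][OH:2]`, with the former H8 bonded to O2, and the alkene `[CH2:4]=[C:8](CC#N)CC#N`, with C8 and C4 joined by a double bond. Reading the two sides against each other, H8-O2 forms, H8-C8 and C4-S6 break, S6-O2 drops to a single bond, and C8-C4 rises to a double bond.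

From these structures one would expect O2 to reach over to H8 in one cyclic motion as C4-S6 breaks. The forecaster reasoned that cyano groups one methylene removed from C8 would acidify H8 only weakly. It thought that a small ring with C4-S6 partly broken and H8-O2 partly formed would set the height of the barrier. For the energy of the whole step, the forecaster argued that a strong sulfinyl bond would give way to a weaker sulfenic acid arrangement. It also expected one sigma bond to become a pi bond at a net cost in electronic energy. The substituted alkene should trim that cost only somewhat.

For the energies that follow, unless something else is named, barriers are counted from the reactant at its lowest located minimum and given in electronic energy, in the gas phase, at ωB97M-V/def2-TZVP//B3LYP-D3(BJ)/def2-SVP. Across the levels of the calculation, the barrier in electronic energy above the reactant at its lowest located minimum in the gas phase, always with the saddle point and the minima on both sides as optimised at B3LYP-D3(BJ)/def2-SVP, comes to 23.3 kcal/mol at B3LYP-D3(BJ)/def2-SVP, 27.1 kcal/mol at B3LYP/6-31G(d), 27.7 kcal/mol at B3LYP-D3(BJ)/6-31G(d), 32.4 kcal/mol at PBE0-D3(BJ)/def2-TZVP and 36.0 kcal/mol at ωB97M-V/def2-TZVP. On the height of this saddle point, the blind forecast of 28.0 kcal/mol for the barrier in electronic energy above the reactant at its lowest located minimum at ωB97M-V/def2-TZVP//B3LYP-D3(BJ)/def2-SVP in the gas phase proved 8.0 kcal/mol too low.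

Each shift can also be read from the level of the geometry itself. From B3LYP-D3(BJ)/def2-SVP to B3LYP/6-31G(d)//B3LYP-D3(BJ)/def2-SVP the barrier, counted from the reactant at its lowest located minimum, rises by 3.8 kcal/mol; both barriers are in electronic energy in the gas phase. Next, from B3LYP-D3(BJ)/def2-SVP to B3LYP-D3(BJ)/6-31G(d)//B3LYP-D3(BJ)/def2-SVP the barrier, counted from the reactant at its lowest located minimum, rises by 4.4 kcal/mol; both barriers are in electronic energy in the gas phase. Finally, from B3LYP-D3(BJ)/def2-SVP to PBE0-D3(BJ)/def2-TZVP//B3LYP-D3(BJ)/def2-SVP the barrier, counted from the reactant at its lowest located minimum, rises by 9.1 kcal/mol; both barriers are in electronic energy in the gas phase.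

What remains is where the step leads. The step carries a 13.8 kcal/mol reaction energy in electronic energy between the minima at the two ends of the path at ωB97M-V/def2-TZVP//B3LYP-D3(BJ)/def2-SVP in the gas phase. The same path shows a 4.4 kcal/mol reaction energy in electronic energy between the minima at the two ends of the path at B3LYP-D3(BJ)/def2-SVP in the gas phase. The calculation also yields a 20.2 kcal/mol reaction energy in electronic energy between the separate, relaxed molecules of the two sides at ωB97M-V/def2-TZVP//B3LYP-D3(BJ)/def2-SVP in the gas phase. The blind forecast of 14.0 kcal/mol for the reaction energy in electronic energy between the separate, relaxed molecules of the two sides at ωB97M-V/def2-TZVP//B3LYP-D3(BJ)/def2-SVP in the gas phase proved 6.2 kcal/mol too low.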